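What can be read off the drawing before anything is known about energies? The reactant `c1ccc(/[CH:3]=[CH:1]/[CH2:2][O:8][CH:4]=[CH2:6])nc1` carries a pyridyl ring on C3, one end of the double bond C1-C3. C1 is joined to the methylene carbon C2, and C2 hangs on the ether oxygen O8. On the other side of O8 sits a vinyl group, C4 and its terminal methylene C6. The product `c1ccc([C@H:3]([CH2:6][CH:4]=[O:8])[CH:1]=[CH2:2])nc1` has the pyridyl ring still on C3, now a stereocentre with four single bonds, next to a vinyl group made of C1 and C2 and a methylene C6 that leads to an aldehyde at C4 and O8.

Which bonds must change to get from one drawing to the other? C6-C3 forms. O8-C2 breaks. C4-O8 rises to a double bond, and so does C2-C1. C6-C4 drops to a single bond, and C1-C3 drops to a single bond as well. The six reacting atoms make up a ring of six atoms at the transition state, and its shape in this calculation is a boat.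

What would somebody say who had the structures alone? The forecaster reasoned that the pyridyl ring on C3 should steady the allyl part and bring the barrier down somewhat. It reasoned that the boat shape should cost extra energy over a chair, and its guessed barrier was set accordingly. The forecaster thought the ether bond to the allylic carbon would stretch readily, so that the break at oxygen should run ahead of the new carbon-carbon bond. The forecaster judged that the energy released should be neither slight nor huge, so that the transition state would sit midway. It expected a single passage with no intermediate.

Before any number can be weighed, its terms have to be fixed: the level is B3LYP-D3(BJ)/def2-SVP in the gas phase and the energies are given in electronic energy, unless something else is named; a barrier is counted from the minimum at the reactant end of the path. For the bonds, by bond order is meant the Wiberg bond order in the IAO basis.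

Where do the two ends of the ring stand at the start of the stretch, and what has already been paid there? In the calculation, 1% into the stretch of the path in which the bonds change, the electronic energy at B3LYP-D3(BJ)/def2-SVP in the gas phase stands at 15.9 kcal/mol above the minimum at the reactant end of the path; C6-C3 is 2.74 Å long (bond order 0.03), O8-C2 is 1.50 Å long (0.86).

How high is the top? The path shows a barrier in electronic energy above the minimum at the reactant end of the path at B3LYP-D3(BJ)/def2-SVP in the gas phase that comes to 30.5 kcal/mol. A sceptic asks for a second opinion on the same geometry, and that opinion is a barrier in electronic energy above the minimum at the reactant end of the path at ωB97M-V/def2-TZVP//B3LYP-D3(BJ)/def2-SVP in the gas phase that comes to 37.0 kcal/mol. On the height, the blind forecast of 32.0 kcal/mol for the barrier in electronic energy above the minimum at the reactant end of the path at B3LYP-D3(BJ)/def2-SVP in the gas phase lies 1.5 kcal/mol over the calculated value and counts as a hit.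

Where along the stretch does that top lie? The transition state comes at 41% of the stretch of the path in which the bonds change. The blind forecast that the transition state would be central holds: judged by how far the bond changes have come, the transition state is central.

Beyond the top, the thing to look at is the gap between C6 and C3 and what is left between O8 and C2. There, 76% into the stretch of the path in which the bonds change, the electronic energy at B3LYP-D3(BJ)/def2-SVP in the gas phase stands at 19.2 kcal/mol above the minimum at the reactant end of the path; C6-C3 is 2.01 Å long (bond order 0.68), O8-C2 is 2.39 Å long (0.06).

Which of the two bonds gets to its midpoint at which place? O8-C2 is half changed at 32% of the stretch of the path in which the bonds change, and C6-C3 is half changed at 60% of that stretch. Now the sequence: the blind forecast that O8-C2 would change before C6-C3 along the path holds: along the path C6-C3 lags behind O8-C2.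

One question is left, whether the bond changes fall into separate episodes. The forecast that the path would run in one stage holds: along the path the bonds change in one stage.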